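A: Start with the groups around the reacting atoms in `c12ccc(COc3ccc(c(OC[CH:7]=[CH2:3])[c:4]3)[C@]3([C@H]4CC[C@@H](C3)C4)c3ccccc3)nc1cccc2>>c1(ccc2ccccc2n1)COc1ccc([C@]2([C@@H]3C[C@H](C2)CC3)c2ccccc2)c2[c:4]1[C@@H:7](CO2)[CH2:3]`. C4 is a ring carbon between two substituted ring carbons: one carries the quinolinylmethoxy group, the other the allyl ether oxygen. The ring carbon beyond that ether carbon carries the bicyclic group with its phenyl ring. C7 is the inner alkene carbon, bonded to C3 and to the ether methylene.

B: Which bonds change?

A: C7-C4 forms, and C3-C7 becomes a single bond. In the product, C3 is a radical methylene carbon attached to C7.

The reaction is a five-membered ring closure by an aryl radical onto an allyl group.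

B: What would one expect from the structures alone?

A: The forecaster reasoned that aryl radicals add to alkenes with very small intrinsic barriers. It argued that the short tether gives a less than ideal approach angle to C7, and it judged this the main part of the electronic barrier. Freezing rotors should add a further cost in free energy. The forecaster concluded that a strongly exothermic step should have an early transition state, with the forming C7-C4 bond long.

B: What does the calculation have for those bonds?

A: The reactant has C3-C7 at 1.32 Å at the path's start. The computed saddle point shows C7-C4 of length 2.38 Å at the saddle and a C3-C7 distance of 1.34 Å in the transition state. The product has C7-C4 measuring 1.52 Å at the end of the path and a C3-C7 distance of 1.48 Å in the path's last minimum. The blind guess of 2.30 Å for C7-C4 in the transition state lay 0.08 Å too short.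

B: How high does the barrier lie?

A: Gas-phase free energy (298 K and 1 atm, low modes after Grimme) is meant, measured from the minimum at the start of the path. A neural network potential named OrbMol v2 gave the energies and structures. The ring closure has a 1.9 kcal/mol barrier. The blind forecast of 6.5 kcal/mol for the barrier lay 4.6 kcal/mol too high. The path started from a single initial conformer.

B: And the overall energy change?

A: The step comes with a reaction energy that comes to -36.1 kcal/mol from the first minimum to the last. The potential approximates ωB97M-V with def2-TZVPD.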